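Note to self, on one step. The forecaster could see the structures and which bonds change, and it could see no computed number at all.

The step as drawn: `[C@H]1([C:7]([O-:3])=O)[C@H](C1(C)C)C(Nc1cc(cc(Cl)c1)Cl)=O.[CH3:6][Br:1]>>c1(NC(=O)[C@@H]2[C@H]([C:7](=O)[O:3][CH3:6])C2(C)C)cc(cc(c1)Cl)Cl.[Br-:1]`.

The step is a substitution of halide by a carboxylate.

Reading the drawing: the substrate has a three-membered ring with two methyl groups on one of its carbons, an amide on the next and the carboxylate on the third. The amide nitrogen bears a benzene ring with two chlorines. O3 is the oxygen with the formal negative charge, bonded to C7. C6 is the methyl carbon, bonded to Br1. Between reactants and products, O3-C6 forms and C6-Br1 breaks, and bromide is the second product.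

The forecaster pictured O3 attacking C6 from the side opposite Br1. It reasoned that C6 would offer no hindrance, because it would carry no substituents. It thought the ring and its dimethyl carbon would matter little, since they would lie away from the reaction axis. The forecaster expected the step to be clearly exothermic, since bromide should hold charge well. The forecaster reasoned that this should favour an early transition state. The forecaster judged the carboxylate a fairly weak nucleophile because its charge would be shared between two oxygens. It assumed that free energy corrections would be small. The forecaster concluded with a barrier estimate, and it pictured the carbon-bromine bond stretched and the carbon-oxygen bond long at the transition state.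

Now the calculation. The origin of geometries and energies is OrbMol v2, a neural network potential. The zero is the partners' complex, with gas-phase free energy (low modes treated after Grimme, 1 atm and 298 K), save where noted.

The calculation finds a 17.7 kcal/mol barrier. The blind guess of 17.0 kcal/mol for the barrier ended up 0.7 kcal/mol too low. The barrier is that of a single starting conformer.

Next, the saddle point itself. GFN2-xTB provided the Wiberg bond orders and the charges. The optimised structure shows O3-C6-Br1 at 176° in the transition structure. It shows an O3-C6 bond order of 0.32 at the saddle point, a C6-Br1 bond order of 0.57 and a C7-O3 bond order of 1.44. The substrate has given up charge at the transition state, and the bromomethane has taken up charge at the saddle point.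

Last, the two lengths. For the bond that breaks, the computed structures have C6-Br1 measuring 1.96 Å at the reactant end of the path and C6-Br1 at 2.41 Å in the transition state. The guess of 2.35 Å for C6-Br1 turned out 0.06 Å too short. On the bond that forms, the computation yields an O3-C6 separation of 1.46 Å at the path's end and O3-C6 at 1.99 Å at the transition state. The guess of 2.05 Å for O3-C6 turned out 0.06 Å too long. The potential was trained to match ωB97M-V with def2-TZVPD.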